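`C[N+:3](C)(C)[N-:1][C:7](=[O:6])[CH2:9]c1ccccc1F`

Both reactions keep the same core: a positively charged trimethylammonium nitrogen, N3, bonded to a negatively charged nitrogen, N1, which carries the carbonyl carbon C7, and C7 in turn carries the methylene carbon C9. The chemistry is the same too, drawn for the 2-fluorophenyl member as `C[N+:3](C)(C)[N-:1][C:7](=[O:6])[CH2:9]c1ccccc1F>>C[N:3](C)C.Fc1ccccc1[CH2:9][N:1]=[C:7]=[O:6]`. Reading the atoms across the arrow, C9-N1 forms, C9-C7 breaks and N1-N3 breaks, and trimethylamine leaves.

The one change is the group on C9: a 2-fluorophenyl ring in `C[N+](C)(C)[N-]C(=O)Cc1ccccc1F`, a dimethylcarbamoyl group in `CN(C)C(=O)CC(=O)[N-][N+](C)(C)C`. That group stands directly on the migrating carbon, an atom that loses one bond and gains another. What does the swap do to the barrier? And how do the bonds look at each transition state?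

For the energies, unless something else is named, an energy here is an electronic energy at ωB97M-V/def2-TZVP on geometries from B3LYP-D3(BJ)/def2-SVP in the gas phase and a barrier is counted from the reactant at its lowest located minimum. Going from the 2-fluorophenyl member to the dimethylcarbamoyl member raises the barrier in electronic energy above the reactant at its lowest located minimum at ωB97M-V/def2-TZVP//B3LYP-D3(BJ)/def2-SVP in the gas phase by 3.1 kcal/mol, from 36.9 kcal/mol to 40.0 kcal/mol.

Now to the two transition states. For how far each bond has come, by bond order is meant the Wiberg bond order in the IAO basis, at B3LYP-D3(BJ)/def2-SVP. The group stands on C9. The next bond to ask about is the new one, C9-N1. C9-N1 at the transition state of the 2-fluorophenyl member, 2.08 Å, is longer than that bond at the transition state of the dimethylcarbamoyl member, 2.03 Å. Then come the two bonds that break, C9-C7 at the carbon bearing the group and N1-N3 at the leaving amine. The 2-fluorophenyl member shows 2.08 Å for C9-N1 and 1.84 Å for C9-C7 and 2.20 Å for N1-N3 at the transition state of the 2-fluorophenyl member, and the dimethylcarbamoyl member shows 2.03 Å for C9-N1 and 1.81 Å for C9-C7 and 2.23 Å for N1-N3 at the transition state of the dimethylcarbamoyl member. The two members are about the same in the C9-C7 distance, the share of its change in bond order that C9-N1 has made, the share of its change in bond order that C9-C7 has made and the share of its change in bond order that N1-N3 has made, all at the transition state.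

Where does N1-N3 stand against the two bonds at C9 in each member? N1-N3 is further along than C9-N1 at the transition state of the 2-fluorophenyl member, and at the transition state of the 2-fluorophenyl member, C9-C7 is less advanced than N1-N3. N1-N3 is further along than C9-N1 at the transition state of the dimethylcarbamoyl member, and at the transition state of the dimethylcarbamoyl member, N1-N3 is further along than C9-C7.

Where on the path do the two saddle points sit? The transition state is central in both members.

And where does the step end? The reaction energy in electronic energy between the separate, relaxed molecules of the two sides at ωB97M-V/def2-TZVP//B3LYP-D3(BJ)/def2-SVP in the gas phase for the 2-fluorophenyl member, -12.9 kcal/mol, is higher than that for the dimethylcarbamoyl member, -14.2 kcal/mol.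

One more look at the two barriers closes the comparison: the barrier in electronic energy above the reactant at its lowest located minimum at B3LYP-D3(BJ)/def2-SVP in the gas phase for the dimethylcarbamoyl member, 35.0 kcal/mol, is higher than that for the 2-fluorophenyl member, 31.2 kcal/mol.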